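The starting material is an allyl aryl ether: a benzene ring that carries an allyloxy group and, meta to it, an acetyl group. The product is a cyclohexadienone with the allyl group on the ring carbon that lies between the new ketone carbon and the carbon holding the acetyl group.

`CC(=O)[c:11]1[cH:2]cc[c:4]([O:1][CH2:7][CH:10]=[CH2:6])[cH:8]1>>CC(=O)[C:11]1=[CH:2]C=C[C:4](=[O:1])[C@@H:8]1[CH2:6][CH:10]=[CH2:7]`

C8-C6 forms and O1-C7 breaks.

Reactant end of the path, transition state, product end: in that order, the labelled atoms' IAO charges, at B3LYP-D3(BJ)/def2-SVP, in e: C8 -0.18, -0.15, -0.16; C4 0.21, 0.28, 0.35; O1 -0.33, -0.45, -0.41; C7 -0.04, -0.15, -0.29; C10 -0.14, -0.16, -0.12; C6 -0.28, -0.19, -0.22; C2 -0.16, -0.15, -0.13; C11 -0.05, -0.05, -0.02.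

O1 is the ether oxygen, which ends up as the ketone oxygen of the dienone, and C7 is the methylene carbon bonded to it in the starting ether; on the way to the transition state O1 and C7 have become more negative by 0.12 e and 0.11 e: the two largest such shifts among the labelled atoms.

Of the whole shift in charge on the labelled atoms about half lies before the transition state.

Once more in the order reactant end of the path, transition state, product end, the bonds that change have these Wiberg orders (IAO basis, at B3LYP-D3(BJ)/def2-SVP): C8-C6 0.00, 0.35, 0.93; O1-C7 0.94, 0.26, 0.00; C4-O1 1.07, 1.46, 1.80; C7-C10 1.02, 1.53, 1.97; C8-C4 1.39, 1.18, 0.96; C10-C6 1.97, 1.42, 1.03; C11-C8 1.36, 1.23, 1.01; C2-C11 1.40, 1.49, 1.71.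

O1-C7 is the bond from the ether oxygen to the allyl methylene, and C8-C6 joins the ring carbon next to the acetyl-bearing carbon to the terminal alkene carbon of the allyl group. In the calculation, at the transition state O1-C7, which breaks, has gone through 72% of its change in bond order, the most among the bonds that form or break, and C8-C6, which forms, through 37%, the least.

The transition state has a single imaginary frequency of 358i cm-1; of the stretching of the two forming and breaking bonds in that mode C8-C6 makes up the largest share, 54%.

Two of the changing bonds end at O1, one to the ring carbon C4 and one to C7. The carbon C7 in turn holds the oxygen on one side and the central allyl carbon C10 on the other, and it is drawn as a terminal alkene carbon in the dienone.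

Added up over the changing bonds that end at one atom, the Wiberg orders at the reactant end of the path, at the transition state and at the product end come to: O1 (O1-C7 and C4-O1): 2.01, 1.72, 1.80, at the transition state neither lowest nor highest by as much as 0.10; C7 (O1-C7 and C7-C10): 1.96, 1.79, 1.97, lowest at the transition state.

Six of the labelled atoms make up the ring of the boat-shaped transition state: O1, C4, C8 and the three allyl carbons. For this allyl transfer from oxygen to the ring carbon the calculation gives a 43.7 kcal/mol barrier in electronic energy above the reactant at its lowest located minimum at ωB97M-V/def2-TZVP//B3LYP-D3(BJ)/def2-SVP in the gas phase.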